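`O=C1CC[N+:5](=[CH2:3])[N-:6]1.COC[C:4]#[CH:8]>>COC[C:4]1=[CH:8][CH2:3][N:5]2CCC(=O)[N:6]21`

`O=C1CC[N+:5](=[CH2:3])[N-:6]1.CC[C:4]#[CH:8]>>CC[C:4]1=[CH:8][CH2:3][N:5]2CCC(=O)[N:6]21`

Read from left to right, both reactions drawn here are of one class: each is a 1,3-dipolar cycloaddition of an azomethine imine to an alkyne.

One group separates the methoxymethyl member from the ethyl member: the substituent of the alkyne, a methoxymethyl group in the one and an ethyl group in the other. That group stands on C4, the internal alkyne carbon. C4 is itself a reacting atom that gains a bond, and the other alkyne carbon, C8, carries a hydrogen. The partner in both members is one and the same azomethine imine. It is built on a five-membered ring of three carbons and two nitrogens, one of the carbons being a carbonyl carbon, and it carries an exocyclic methylene group. As drawn, N5 bears the positive charge and the double bond to the methylene carbon C3, while N6 bears the negative charge and is bonded to the carbonyl carbon. Two bonds form in each member: C3-C8 and N6-C4. No bond breaks as drawn. C3-N5 drops to a single bond, and C8-C4 drops to a double bond. Each product is a bicycle in which two five-membered rings share one nitrogen-nitrogen bond. The new ring holds a carbon-carbon double bond, and the varied group stands there on C4, bonded to N6. The methoxymethyl member gives `COCC1=CCN2CCC(=O)N12`, the ethyl member `CCC1=CCN2CCC(=O)N12`.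

Each structure is optimised at B3LYP-D3(BJ)/def2-SVP, and the harmonic frequencies are computed on it at the same level; a gap is called only where it is larger than 1.0 kcal/mol; every barrier below is computed at B3LYP-D3(BJ)/def2-SVP in the gas phase; the zero of both barriers is the separated molecules; 298.15 K and 1 atm, ideal gas, are the conditions of the free energies; at the saddle point the two molecules move as one: of two molecules' translation and rotation only one molecule's is left, and the free energy counts that loss where the electronic energy does not.

The barriers in electronic energy are 2.7 kcal/mol for the methoxymethyl member and 4.1 kcal/mol for the ethyl member, a gap of 1.4 kcal/mol with the methoxymethyl member as the lower.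

In free energy, the methoxymethyl member has a barrier of 16.7 kcal/mol and the ethyl member one of 18.6 kcal/mol; the methoxymethyl member's is the lower by 1.9 kcal/mol.

Between electronic energy and free energy the two barriers move by +14.0 kcal/mol (the methoxymethyl member) and +14.5 kcal/mol (the ethyl member): the gap (the ethyl member's barrier less the methoxymethyl member's) goes from +1.4 kcal/mol to +1.9 kcal/mol and so moves by 0.5 kcal/mol.

With 99 pairs of 121 reactions of this class counted, a single barrier moves by a median of 13.4 kcal/mol, the gap of a pair by a median of 0.6 kcal/mol, signs left aside; eight of ten gaps stay within 1.1 kcal/mol; 71 of the pairs have a gap that is called in electronic energy: in free energy the order is kept in 62 of these, turned round in none and too close to call in 9; the count takes in this pair too.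

When a further pair of the class is taken up, the gap in electronic energy stands for the gap in free energy, give or take 1.1 kcal/mol in eight cases of ten; a single barrier is another matter: its median move, 13.4 kcal/mol, is at least twice the gap's, 0.6 kcal/mol; how true the harmonic treatment is lies outside these numbers.

Worked on this pair: a move of 0.5 kcal/mol, within the allowance of 1.1 kcal/mol; the pair's order holds: the methoxymethyl member has the lower barrier in electronic energy and in free energy.

How often such an estimate holds was counted on some computed cases of the class; for further cases it may hold less often.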